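On seeing `COc1ccc2[nH]c([S@@+]([O-])Cc3nc4scc(-c5ccc(Cl)cc5)c4[c:9]([Cl:1])n3)nc2c1.C[NH:7]C>>COc1ccc2[nH]c([S@@+]([O-])Cc3nc4scc(-c5ccc(Cl)cc5)c4[c:9]([NH+:7](C)C)n3)nc2c1.[Cl-:1]`, the forecaster thought that C9 should be strongly activated.

In kind, the step is an attack of a neutral amine on a chlorine-bearing heteroaryl carbon.

I read the drawing for myself. Two bonds change: C9-N7 forms and C9-Cl1 breaks. N7 is the nitrogen of the dimethylamine, and it bears two methyl groups and one hydrogen. In the product N7 carries a formal positive charge and Cl1 stands apart as chloride.

Now I follow the forecaster's reasoning, one step at a time. The forecaster reasoned that both ring nitrogens could take up negative charge, one beside C9 and one para-like to it. The forecaster argued that a neutral amine and a neutral arene would have to separate charge in the gas phase. With nothing there to stabilise that charge, an addition intermediate should be shallow or absent. The forecaster expected a single concerted, asynchronous transition state. The new bond should be largely formed there. The forecaster expected C9-Cl1 to be substantially stretched because loss of chloride should limit the event. The aryl group on the neighbouring thiophene carbon should add a little to the barrier as the two methyl groups come in. Bringing two molecules together would cost free energy on top of an electronic barrier. The forecaster concluded that these costs together would set the free barrier.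

That ends the forecast. I turn to the calculation.

The energies and coordinates were obtained with the neural network potential OrbMol v2.

Gas-phase free energy (298 K, 1 atm, low modes treated after Grimme) is meant, measured from the isolated molecules.

I want the height of the step before anything else. The calculation gives a 20.6 kcal/mol barrier for this step. The path was traced from a single initial conformer.

The blind guess of 32.0 kcal/mol for the barrier lies 11.4 kcal/mol over the calculated value.

I commit to that and move to the bonds.

GFN2-xTB supplied charges and Wiberg bond orders.

The bond to N7 is my next question. The optimised structures give C9-N7 of length 1.47 Å at the product end. The saddle point carries a C9-N7 bond order of 0.40 in the transition structure. Next to that comes a C9-N7 distance of 1.90 Å at the saddle.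

The forecast of 1.70 Å for C9-N7 is 0.20 Å shorter than the calculated value.

One bond remains, the one to chlorine. Here the computation gives a C9-Cl1 separation of 1.73 Å at the path's reactant end. It assigns a C9-Cl1 bond order of 0.87 in the transition state. Beside that stands a C9-Cl1 distance of 1.82 Å in the transition structure.

The forecast of 2.20 Å for C9-Cl1 is 0.38 Å longer than the calculated value. The potential imitates ωB97M-V in def2-TZVPD. The energy of the saddle point was lowered by three tenths of a kcal/mol, a correction fitted to DFT on like steps.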